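`C[c:1]1o[c:8](N)[c:4](C)[cH:3]1`

What does one methyl group on C1 change when this furan closes up into its bicyclic isomer?

Let us start with what the drawings show, `C[c:1]1[cH:3][c:4](C)[c:8](N)o1` and `C[c:4]1[cH:3][cH:1]o[c:8]1N`. In both furans the ring oxygen joins C1 and C8. C8 carries the amino group, and C4 next to it carries a methyl group. C3 carries a hydrogen in both. C1 carries the one thing that differs: a methyl group in the methyl member and a hydrogen in the hydrogen member. The reaction of the methyl member is drawn as `C[c:1]1o[c:8](N)[c:4](C)[cH:3]1>>C[C:1]12O[C:8]1(N)[C:4](C)=[CH:3]2`. C8-C1 forms across the ring. The product has a three-membered ring holding the oxygen, fused to a four-membered ring. The changed group thus sits directly on an atom that gains a bond.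

Before any calculation, what would one expect from these structures? The forecaster pictured C1 becoming a bridgehead in both small rings. A methyl group there would be pushed toward the oxygen and toward the amino group on C8. The forecaster reasoned that the same methyl group would also make the starting furan marginally more stable. It argued that a more substituted saturated carbon at C1 should give some of that back. The forecaster concluded that the hydrogen member would have the lower barrier, and it guessed a size for the gap.

Energies are given in electronic energy at ωB97M-V/def2-TZVP//B3LYP-D3(BJ)/def2-SVP in the gas phase, unless something else is named, and a barrier is counted from the minimum at the reactant end of the path. The blind forecast that the hydrogen member would have the lower barrier holds: the barrier in electronic energy above the minimum at the reactant end of the path at ωB97M-V/def2-TZVP//B3LYP-D3(BJ)/def2-SVP in the gas phase for the hydrogen member, 88.3 kcal/mol, is lower than that for the methyl member, 89.6 kcal/mol. On the size of the gap, the blind forecast of 1.5 kcal/mol for the gap by which the hydrogen member would lie below the other, both barriers taken in electronic energy above the minimum at the reactant end of the path at ωB97M-V/def2-TZVP//B3LYP-D3(BJ)/def2-SVP in the gas phase, came out 0.2 kcal/mol too large, which counts as a hit. In the calculation, the barrier in electronic energy above the minimum at the reactant end of the path at ωB97M-V/def2-TZVP//B3LYP-D3(BJ)/def2-SVP in the gas phase of the methyl member lies 1.3 kcal/mol above that of the hydrogen member.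

Now to the two transition states, one bond at a time. By bond order is meant the Wiberg bond order in the IAO basis, by charge the IAO charge, at B3LYP-D3(BJ)/def2-SVP. Start with C8-C1, the bond that forms on the atom carrying the change. The two members are about the same in the share of its change in bond order that C8-C1 has made and the charge on C8, all at the transition state. Then comes the atom that carries the group. On C1 itself, the charge on C1 at the transition state of the methyl member, -0.02 e, is more positive than that at the transition state of the hydrogen member, -0.22 e. As for the position on the path, the transition state is early in both members.

The path ends at the bicyclic products `CC1=CC2(C)OC12N` and `CC1=C[C@@H]2O[C@]12N`, and the reaction energy in electronic energy between the minima at the two ends of the path at ωB97M-V/def2-TZVP//B3LYP-D3(BJ)/def2-SVP in the gas phase for the hydrogen member, 62.6 kcal/mol, and that for the methyl member, 61.7 kcal/mol, are about the same.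

Finally, the methyl member shows a barrier of 90.6 kcal/mol in electronic energy above the minimum at the reactant end of the path at B3LYP-D3(BJ)/def2-SVP in the gas phase for the methyl member, and the hydrogen member shows a barrier of 90.3 kcal/mol in electronic energy above the minimum at the reactant end of the path at B3LYP-D3(BJ)/def2-SVP in the gas phase for the hydrogen member.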